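A: Look at the drawing: `Clc1cccc([C:5](/[CH:3]=[CH:2]\[CH:9]=[CH2:11])=[CH:8]/[CH:1]=[CH2:4])c1>>Clc1cccc([C:5]2=[CH:3]/[CH:2]=[CH:9]\[CH2:11][CH2:4]/[CH:1]=[CH:8]\2)c1`. The chain of eight carbons runs from C11 to C4 and carries one substituent, a chlorophenyl ring on C5. C11 and C4 are methylene ends with hydrogens alone, and C5 stands three bonds from C4 and four from C11.

B: Which bonds have to change?

A: C11-C4 forms and closes a ring of eight carbons. C11-C9, C2-C3, C5-C8 and C1-C4 each drop to a single bond, while C9-C2, C3-C5 and C8-C1 each rise to a double bond. As drawn, from left to right, this step is an 8 pi electrocyclic ring closure of an octatetraene. The overall barrier would be counted from the lowest conformer of the tetraene; the reactant end of the computed path is a coiled form of the chain that lies above that conformer, so a height counted from that end is smaller and is not the overall barrier of the reaction.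

B: The substituent stands off-centre on that chain. How far apart are the two methylene ends at the saddle point, and how far along is the new bond?

A: The calculation locates the saddle point with a C11-C4 distance of 2.35 Å at the transition state; the finished bond has a C11-C4 distance of 1.53 Å at the product end of the path.

B: And in bond orders, is one side of the chain ahead of the other?

A: First the convention: the bond orders are of Wiberg's kind, in the IAO basis and the charges are IAO charges, at B3LYP-D3(BJ)/def2-SVP. The new bond has a bond order of 0.30 for C11-C4 at the transition state, and C11-C4 stands at 28% of its change in bond order. Of the bonds drawn single on the left, the optimised structure has a bond order of 1.33 for C9-C2, a bond order of 1.29 for C3-C5 and a bond order of 1.34 for C8-C1. Of those drawn double, it has a bond order of 1.55 for C11-C9 and a bond order of 1.52 for C2-C3, then a bond order of 1.45 for C5-C8 and a bond order of 1.55 for C1-C4. This is an early transition state.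

B: With the ring on C5 nearer one end, do C11 and C4 differ in charge?

A: The reactant end of the path has C11 with a charge of -0.26 e at the reactant end of the path and C4 with a charge of -0.26 e. The saddle point then has C11 with a charge of -0.24 e at the transition state and C4 with a charge of -0.24 e.

B: How high is the climb, and how much does the choice of functional move it?

A: For the energies, unless something else is named, an energy here is an electronic energy at ωB97M-V/def2-TZVP on geometries from B3LYP-D3(BJ)/def2-SVP in the gas phase and a barrier is counted from the minimum at the reactant end of the path. With the saddle point and the minima on both sides kept as optimised at B3LYP-D3(BJ)/def2-SVP, the barrier in electronic energy above the minimum at the reactant end of the path in the gas phase comes to 3.5 kcal/mol at B3LYP-D3(BJ)/def2-SVP, 3.6 kcal/mol at B3LYP/6-31G(d), 2.5 kcal/mol at PBE0-D3(BJ)/def2-SVP, 2.7 kcal/mol at PBE0-D3(BJ)/def2-TZVP and 8.0 kcal/mol at ωB97M-V/def2-TZVP.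

B: Does a continuum around the molecule move it?

A: At B3LYP-D3(BJ)/def2-SVP, in electronic energy, the SMD (solvation model based on density) continuum model of acetonitrile in place of the gas phase moves the barrier, counted from the reactant at its lowest located minimum, by 0.2 kcal/mol: the two values count as about the same.

B: Where does the step end, once the ring has closed?

A: The step ends with a reaction energy of -25.1 kcal/mol between the minima at the two ends of the path, in electronic energy at ωB97M-V/def2-TZVP//B3LYP-D3(BJ)/def2-SVP in the gas phase.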